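Question: for the step `C[Si](C)(C)C/[CH:9]=[CH:6]/[O:1][CH2:4][C:2]#[CH:8]>>C[Si](C)(C)C[C@H:9]([CH:8]=[C:2]=[CH2:4])[CH:6]=[O:1]`, which bonds change, where does the transition state lie, and how high is the barrier?

Reading the reactant from left to right, C9 carries the trimethylsilylmethyl group and is doubly bonded to C6. C6 carries O1, and O1 is joined to the methylene carbon C4. C4 sits next to C2, the inner carbon of the alkyne, and C8 is the terminal alkyne carbon. In the structure on the right, C9 keeps the trimethylsilylmethyl group and is now bonded to C8. C6 and O1 belong to the aldehyde, and C8, C2 and C4 make up the allene.

The answer starts from the drawn bonds. C9-C8 forms and O1-C4 breaks. C6-O1 rises to a double bond, and so does C4-C2, while C9-C6 drops to a single bond and C2-C8 drops to a double bond.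

As drawn, from left to right, this step is a propargyl Claisen-type [3,3]-sigmatropic rearrangement to an allene.

From the structures the forecaster pictured a single smooth stage across the six atoms C9, C6, O1, C4, C2 and C8. The forecaster judged the transition state to be dissociative in character, so O1-C4 should run ahead of C9-C8. The transition state should lie roughly midway along the path. The forecaster reasoned that an alkyne would be a poorer partner than an alkene for the new bond, so the barrier should be somewhat above that of an allyl case.

Barriers are counted from the minimum at the reactant end of the path; unless something else is named they are given in electronic energy, in the gas phase, at B3LYP-D3(BJ)/def2-SVP. Throughout, bond orders are Wiberg bond orders in the IAO basis.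

For the atom pairs C9-C8 and O1-C4, at 3% of the stretch of the path in which the bonds change the electronic energy at B3LYP-D3(BJ)/def2-SVP in the gas phase is 14.9 kcal/mol above the minimum at the reactant end of the path, with C9-C8 at 2.62 Å (bond order 0.05), O1-C4 at 1.47 Å (0.89).

Where does the transition state lie? The transition state comes at 40% of the stretch of the path in which the bonds change.

For the height of this saddle point, the calculation gives a barrier of 29.4 kcal/mol in electronic energy above the minimum at the reactant end of the path at ωB97M-V/def2-TZVP//B3LYP-D3(BJ)/def2-SVP in the gas phase. The path's own profile has a barrier of 24.9 kcal/mol in electronic energy above the minimum at the reactant end of the path at B3LYP-D3(BJ)/def2-SVP in the gas phase. The blind forecast of 30.0 kcal/mol for the barrier in electronic energy above the minimum at the reactant end of the path at B3LYP-D3(BJ)/def2-SVP in the gas phase lies 5.1 kcal/mol over the calculated value.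

As for the position, the blind forecast that the transition state would be central does not hold: judged by how far the bond changes have come at the transition state, 39% on average (under 40% early, over 60% late), the transition state is early; the per cent of the stretch says where it lies on the way, which is another measure.

Now the two drawn bonds, each taken on its own. O1-C4 is half changed at 43% of the stretch of the path in which the bonds change, and C9-C8 is half changed at 52% of that stretch. Concerning the sequence, the blind forecast that O1-C4 would change before C9-C8 along the path has the numbers leaning for it: they put O1-C4 ahead, though not by enough on every measure for a firm call. The forecast that the path would run in one stage holds: along the path the bonds change in one stage.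

Back at the pairs C9-C8 and O1-C4, at 76% of the stretch of the path in which the bonds change the electronic energy at B3LYP-D3(BJ)/def2-SVP in the gas phase is 6.9 kcal/mol above the minimum at the reactant end of the path, with C9-C8 at 1.79 Å (bond order 0.78), O1-C4 at 2.19 Å (0.11).

The point at 76% of that stretch is not the path's end: its energy stands 30.9 kcal/mol above the minimum at the product end of the path. The calculation arrives at a reaction energy in electronic energy between the minima at the two ends of the path at B3LYP-D3(BJ)/def2-SVP in the gas phase that comes to -24.0 kcal/mol.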